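`Br[C:4]#[N+:9][O-:3].CO[C:7]1=[CH:6]C(=O)CCC1`

The reacting atoms close a ring of five: O3, N9 and C4 of `Br[C:4]#[N+:9][O-:3]`, and C6 and C7 of `CO[C:7]1=[CH:6]C(=O)CCC1`. In the first partner C4 carries the bromine and is drawn with a triple bond to N9, which bears a formal positive charge; O3, on the other side of N9, bears the formal negative charge. In the second partner C6 and C7 are the two ends of a double bond inside a six-membered carbocycle. C7 holds the methoxy group, and C6 is the neighbour of the carbonyl carbon. The product `CO[C@@:7]12CCCC(=O)[C@@H:6]1[C:4](Br)=[N:9][O:3]2` contains both partners in one fused bicycle.

Reading the drawn structures against each other gives the list of changes. C4-C6 forms and O3-C7 forms. C4-N9 drops to a double bond, and C6-C7 drops to a single bond. Two stereocentres arise, at C6 and at C7, both at the junction of the two rings.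

Three questions are open. Where in the stretch of bond change does the transition state lie? How high is it? Do the two new bonds close together or one after the other?

Two conventions are needed for what comes next: bond orders are Wiberg bond orders in the IAO basis, and barriers are counted from the complex of the two partners; unless something else is named they are given in electronic energy, in the gas phase, at B3LYP-D3(BJ)/def2-SVP.

The path is entered at the reactant end, where the thing to look at is the pair of distances across the open ring, from C4 to C6 and from O3 to C7. In the calculation, 2% into the stretch of the path in which the bonds change, the electronic energy at B3LYP-D3(BJ)/def2-SVP in the gas phase stands at 6.8 kcal/mol above the complex of the two partners; C4-C6 is 2.55 Å long (bond order 0.06), O3-C7 is 2.67 Å long (0.05).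

The next matter is the top of the profile. On the position of the saddle point, the transition state lies at 23% of the stretch of the path in which the bonds change. The computed path has a barrier in electronic energy above the complex of the two partners at B3LYP-D3(BJ)/def2-SVP in the gas phase that comes to 10.3 kcal/mol. A single-point energy on the same geometries yields a barrier in electronic energy above the complex of the two partners at ωB97M-V/def2-TZVP//B3LYP-D3(BJ)/def2-SVP in the gas phase that comes to 13.5 kcal/mol.

Beyond the saddle point the same two contacts are the things to watch, now with their bond orders set side by side, along with the energy relative to the starting complex. Further toward the product, 48% into the stretch of the path in which the bonds change, the electronic energy at B3LYP-D3(BJ)/def2-SVP in the gas phase stands at 1.4 kcal/mol above the complex of the two partners; C4-C6 is 1.87 Å long (bond order 0.66), O3-C7 is 2.25 Å long (0.34).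

What remains is the question of sequence for the carbon-carbon and the carbon-oxygen contact, which is settled over the whole stretch of the path and by the place at which each bond passes the midpoint of its own change. By that measure, C4-C6 reaches half of its change at 38% of the stretch of the path in which the bonds change, while O3-C7 reaches half of its change at 62% of that stretch. As for the sequence, along the path O3-C7 lags behind C4-C6.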